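`C[BH-:9](C)[O+:7]=[C:3](C)C1CCC1`

H9-C3 is the bond to make and B9-H9 the bond to break in `C[BH-:9](C)[O+:7]=[C:3](C)C1CCC1>>C[B:9](C)[O:7][C@@H:3](C)C1CCC1`. The step drawn here, read from left to right, is a hydride shift from boron to carbon in the Lewis adduct of a borane and a carbonyl compound. Left side, one molecule. B9 carries two methyl groups and H9 and is joined to O7, four bonds in all, with a formal negative charge on it. O7 is joined to B9 by a single bond and to C3 by a double bond, and carries a formal positive charge. C3 has three partners here: O7, a methyl group and a cyclobutyl group. That cyclobutyl group is a saturated ring of four carbons, attached through one ring carbon. Right side, again one molecule. B9 now has three partners, its two methyl groups and O7, and no formal charge. O7 is neutral too, and C3-O7 drops to a single bond. H9 passes to C3, which now has four different partners: O7, the former H9, the methyl group and the cyclobutyl group. Note for later: C3 is a stereocentre on the product side, drawn with one defined configuration, and the left side has no stereocentre at that carbon. All energies are electronic energies in the gas phase; a reaction energy is the difference between the reactant and the product, each at its lowest located minimum; both levels are run on one set of geometries, from B3LYP-D3(BJ)/def2-SVP. The reaction energy of this step is -39.8 kcal/mol at B3LYP-D3(BJ)/def2-SVP, -38.6 kcal/mol at B3LYP-D3(BJ)/def2-TZVP; the shift is +1.2 kcal/mol. Over 253 counted steps of this class, the shift has its median at +1.1 kcal/mol; +0.3 kcal/mol to +1.5 kcal/mol holds eight of ten; this step is among those counted and lies inside that span. On a further step of the class, the class's rule gives that step's reaction energy at B3LYP-D3(BJ)/def2-TZVP as the one at B3LYP-D3(BJ)/def2-SVP plus 1.1 kcal/mol, give or take 0.8 kcal/mol, as far as that span reaches from the median; the margin is on the shift between the two levels alone, not on how accurate either level is. Applied to this step, the rule turns -39.8 kcal/mol into -38.7 kcal/mol (plus 1.1 kcal/mol); the calculation at B3LYP-D3(BJ)/def2-TZVP has -38.6 kcal/mol, 0.1 kcal/mol away, inside the margin.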